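A: Take the reaction as drawn: `COC/[C:8](=[N:9]\C)[N:1]=[N+:3]=[N-:4]>>COC[c:8]1[n:9](C)[n:4][n:3][n:1]1`. On the left, C8 carries a methoxymethyl group, and N9, joined to C8 by a double bond, carries a methyl group. N1 also sits on C8, and it is the inner end of a chain of three nitrogens, N1, N3 and N4.

B: What do the formal charges look like on that chain?

A: N3 is drawn with a positive charge and N4 with a negative one. N4 is the terminal atom of the chain. N9 has the methyl group and C8 as its neighbours. The left side holds no ring.

B: And on the right?

A: The methyl group is still on N9, and the methoxymethyl group is still on C8. N4 is now bonded to N9. The product as drawn has a five-membered ring with one carbon and four nitrogens. Its members are C8, N9, N4, N3 and N1.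

B: Which bonds change, then?

A: N9-N4 forms. No bond is drawn as broken. C8-N1, N9-C8, N1-N3 and N3-N4 link the same atoms on both sides, and their orders change.

The step drawn here, read from left to right, is an azide-tetrazole ring closure.

B: Then three things are open. How high is the barrier on this path? Where along it does the transition state lie? And how does the contact between N9 and N4 develop through the stretch in which the bonds change?

A: Then let us fix the terms. Barriers are counted from the minimum at the reactant end of the path; unless something else is named they are given in electronic energy, in the gas phase, at B3LYP-D3(BJ)/def2-SVP. Bond orders are Wiberg bond orders in the IAO basis and charges are IAO charges.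

B: Which atoms do we watch?

A: The pair N9 and N4, the two ends of the ring to be closed. 1% into the stretch of the path in which the bonds change, the electronic energy at B3LYP-D3(BJ)/def2-SVP in the gas phase stands at 9.8 kcal/mol above the minimum at the reactant end of the path; N9-N4 is 2.53 Å long (bond order 0.12).

B: How high does the path go from there?

A: The climb comes out as a barrier of 12.8 kcal/mol in electronic energy above the minimum at the reactant end of the path at B3LYP-D3(BJ)/def2-SVP in the gas phase, and beside it stands a barrier of 13.6 kcal/mol in electronic energy above the minimum at the reactant end of the path at ωB97M-V/def2-TZVP//B3LYP-D3(BJ)/def2-SVP in the gas phase.

B: Where on the path is that saddle point?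

A: The transition state comes at 32% of the stretch of the path in which the bonds change. Judged by how far the bond changes have come, the transition state is early.

B: How many stages does the profile have?

A: The path has a single stage.

B: And at what point has the new bond reached the middle of its change?

A: N9-N4 reaches half of its change at 58% of the stretch of the path in which the bonds change.

B: Now the stretch beyond the saddle point. What is there to look at?

A: The ring atoms again, with N9-N4 as the distance to read. 99% into the stretch of the path in which the bonds change, the electronic energy at B3LYP-D3(BJ)/def2-SVP in the gas phase stands at 13.2 kcal/mol below the minimum at the reactant end of the path; N9-N4 is 1.41 Å long (bond order 1.15). At 99% of that stretch the path is not yet at its end: the energy there lies 5.1 kcal/mol above the minimum at the product end of the path. The step has a reaction energy of -18.3 kcal/mol in electronic energy between the minima at the two ends of the path at B3LYP-D3(BJ)/def2-SVP in the gas phase.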